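A: Start from the drawing alone: `CO[C@@:8]12[CH:2]=[CH:3][C@@H:1]([CH2:4][CH2:10]1)[C:5](C#N)=[CH:6]2>>CO[c:8]1[cH:2][cH:3][cH:1][c:5](C#N)[cH:6]1.[CH2:4]=[CH2:10]`. The forecaster thought that the bridge of C4 and C10 should leave as ethylene, and that the other six carbons should become the ring of the arene.

B: What does the drawing itself say about the bonds?

A: C8-C10 and C1-C4 break, and each joins a bridgehead to the saturated two-carbon bridge. The methoxy group sits on C8. The cyano group sits on C5, which is bonded to C1.

B: Name the step for me.

A: As drawn, from left to right, this step is a retro-Diels-Alder loss of an alkene from a bicyclooctadiene to an arene.

B: What height would one guess from the structures alone?

A: The forecaster reasoned that two single bonds must go before the new ring pays anything back. It expected the push of one group and the pull of the other to ease the climb.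

B: And the two bridge bonds, would they stretch alike?

A: The forecaster expected a difference. It reasoned that the methoxy group should feed electrons into C8 while C8-C10 stretched, and it expected that bond to be the longer one at the transition state. It thought that the cyano group should pull the other way at C1, so that C1-C4 should stay shorter.

B: Where on the path would that put the saddle point?

A: The forecaster pictured both bonds as well stretched and the ring as short of an arene. It concluded that the transition state should be central.

B: Now the calculation. What frame do its energies have?

A: Unless something else is named, an energy here is an electronic energy at B3LYP-D3(BJ)/def2-SVP in the gas phase and a barrier is counted from the reactant at its lowest located minimum.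

B: What separates the two ends?

A: The calculation finds a -4.9 kcal/mol reaction energy at B3LYP-D3(BJ)/def2-SVP in the gas phase, in electronic energy, between the separate, relaxed molecules of the two sides.

B: And the climb between them?

A: The path has to pass a 25.9 kcal/mol barrier at B3LYP-D3(BJ)/def2-SVP in the gas phase, in electronic energy, above the reactant at its lowest located minimum. The blind forecast of 30.0 kcal/mol for the barrier in electronic energy above the reactant at its lowest located minimum at B3LYP-D3(BJ)/def2-SVP in the gas phase proved 4.1 kcal/mol too high.

B: Take the methoxy side next.

A: The optimised structure has a C8-C10 distance of 1.58 Å at the reactant end of the path. The transition state has a C8-C10 distance of 2.19 Å at the transition state. The forecast of 2.35 Å for C8-C10 proved 0.16 Å too long.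

B: The cyano side?

A: There the optimised structure has a C1-C4 distance of 1.57 Å at the reactant end of the path, and the transition state has a C1-C4 distance of 1.98 Å at the transition state. On that distance, the forecast of 2.15 Å for C1-C4 proved 0.17 Å too long. Set next to each other, C1-C4 at the transition state, 1.98 Å, is shorter than C8-C10, 2.19 Å.

B: How much of each bond is left there?

A: The charges are IAO charges and the bond orders are of Wiberg's kind, in the IAO basis. The breaking pair shows C8-C10 with a bond order of 0.39 at the transition state and C1-C4 with a bond order of 0.54.

B: And the bonds that stay?

A: The bridge has C4-C10 with a bond order of 1.40. Around C8, among bonds drawn as single, the ring has C8-C2 with a bond order of 1.15 and C8-C6 with a bond order of 1.19. Around C1 it has C3-C1 with a bond order of 1.17 and C1-C5 with a bond order of 1.14. The two ring bonds drawn as double have C2-C3 with a bond order of 1.70 and C5-C6 with a bond order of 1.55.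

B: Does the change come in pieces along the path?

A: Along the path the bonds change in one stage.

B: How far have the breaking bonds come?

A: C8-C10 stands at 58% of its change in bond order at the transition state, and C1-C4 stands at 44% of its change in bond order. The two breaking bonds have made 51% of their change in bond order on average, at a synchronicity of 0.86 at the transition state.

B: Where on the path does that put it?

A: The blind forecast that the transition state would be central holds: this is a central transition state. With the geometries unchanged, a better level, ωB97M-V/def2-TZVP, gives this step a barrier of 33.2 kcal/mol and a reaction energy of -0.1 kcal/mol.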